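Let us put on the board what the forecaster could see: the two reactants `[H]/N=C(/N)[C:3](O)=[O:1]` and `O[CH2:6][CH2:2][NH2:9]`, the two products `[H]/N=C(/N)[C:3](O)([OH:1])[CH2:6]O` and `[NH:9]=[CH2:2]`, and the bonds that change. It had no geometry of the saddle point and no energy.

We read the drawings ourselves. C6-C3 forms and H9-O1 forms. C6-C2 breaks and N9-H9 breaks. C2-N9 rises to a double bond, and C3-O1 drops to a single bond. The six reacting atoms C3, O1, H9, N9, C2 and C6 make up a ring at the transition state.

Now the forecast. The forecaster reasoned that a plain carbon-carbon single bond has to be given up. It thought the carboxyl carbon a poor electrophile, because the hydroxyl group on that carbon would feed electron density into it. It argued that the migrating carbon would carry carbanion-like character, which its own hydroxyl group should steady only weakly. Some relief was expected from the nitrogen lone pair pushing toward the imine. The forecaster judged that six-membered carbon transfers of this kind should have high barriers, and it guessed a value inside the range that it assumed for them. On the geometry, the forecaster assumed that a step costing energy should have a product-like, late transition state. It expected the proton to sit largely on the carbonyl oxygen, since protonation should activate the carboxyl carbon. The new carbon-carbon bond was expected to be still long.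

The energies are electronic energies at B3LYP-D3/TZVP in the gas phase, each side as the set optimised it, each molecule on its own: the energies and the saddle point come from the RGD1 data set, which assigned the saddle point to this reaction with a trained classifier and reports no path followed from it at a DFT level. Ours are the bond orders (Wiberg, IAO basis) and the IAO charges, at B3LYP-D3(BJ)/def2-SVP on the set's geometries.

We begin with the carbon that changes partners. The optimised saddle point has a C6-C3 distance of 2.15 Å at the transition state; the forecast of 2.00 Å for C6-C3 was 0.15 Å too short, which counts as a hit. The bond that this carbon gives up shows a C6-C2 distance of 2.44 Å.

Next the hydrogen between nitrogen and oxygen. Here we find an H9-O1 distance of 1.70 Å, and the forecast of 1.10 Å for H9-O1 was 0.60 Å too short. On the nitrogen side the structure keeps an N9-H9 distance of 1.04 Å.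

How far has each bond come in bond order? For the carbon pair: C6-C2 has made 73% of its change in bond order, and C6-C3 has made 45% of its change in bond order. For the two bonds to H9: N9-H9 has made 16% of its change in bond order, and H9-O1 has made 13% of its change in bond order. On average the four forming and breaking bonds stand at 37% of their change in bond order. As to where that places the saddle point, the blind forecast that the transition state would be late does not hold: the saddle point is early.

The energies remain. Between the two sides the calculation gives a reaction energy that comes to 19.8 kcal/mol. The way back has a reverse barrier of 39.9 kcal/mol above the separate products. In the forward direction we have a 59.7 kcal/mol barrier above the separate reactants, and the blind forecast of 60.0 kcal/mol for the barrier was 0.3 kcal/mol too high, which counts as a hit.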